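Question: how does the barrier for closing `C[C:8](C)=[N:1][N:7]=[C:2](N)N` to `CC1(C)N=NC1(N)N` move when the optimised geometries are kept and the level of theory is changed?

Answer. The bonds come at the start. One bond has to be made: C2-C8 forms, and it joins the two carbon ends of the chain that runs C8, N1, N7, C2. The labelled reaction is `C[C:8](C)=[N:1][N:7]=[C:2](N)N>>C[C:8]1(C)[N:1]=[N:7][C:2]1(N)N`. In the reactant, C8 carries two methyl groups and is drawn with a double bond to N1. C2 carries two amino groups and is drawn with a double bond to N7. N1 and N7 are linked by a single bond. In the product the drawing is turned round. C8-N1 drops to a single bond. C2-N7 drops to a single bond. N7-N1 rises to a double bond. No bond of the drawn reactant is cut altogether, and every atom of the reactant is still there in the product, so the step is an isomerisation of one molecule. At the saddle point the reacting atoms C8, N1, N7 and C2 form a ring of four atoms.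

Before any energy is named, the convention has to be fixed: barriers are counted from the minimum at the reactant end of the path; unless something else is named they are given in electronic energy, in the gas phase, at B3LYP-D3(BJ)/def2-SVP. The saddle point and the minima on both sides of it were optimised at that level, and each further level is a single point on those structures.

Two things are open. Which way does the barrier go at each of the further levels, and by how much? How high is it then at each of them?

The shifts come before the barriers, and the levels are taken by name, beginning with the one that keeps the basis set of the optimisation. For that level the calculation finds that in electronic energy in the gas phase, the change from B3LYP-D3(BJ)/def2-SVP to B3LYP/def2-SVP//B3LYP-D3(BJ)/def2-SVP raises the barrier, counted from the minimum at the reactant end of the path, by 2.4 kcal/mol. Next comes a level that differs from the geometry's own in both parts of its name, and there in electronic energy in the gas phase, the change from B3LYP-D3(BJ)/def2-SVP to M06-2X/def2-TZVP//B3LYP-D3(BJ)/def2-SVP moves the barrier, counted from the minimum at the reactant end of the path, by 0.4 kcal/mol, which counts as about the same. For the remaining level, in electronic energy in the gas phase, the change from B3LYP-D3(BJ)/def2-SVP to ωB97M-V/def2-TZVP//B3LYP-D3(BJ)/def2-SVP lowers the barrier, counted from the minimum at the reactant end of the path, by 2.0 kcal/mol.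

Now the barriers themselves, with the geometry's own level at the head and the others in the same order of levels. The calculation gives the full row: with the saddle point and the minima on both sides kept as optimised at B3LYP-D3(BJ)/def2-SVP, the barrier in electronic energy above the minimum at the reactant end of the path in the gas phase comes to 65.4 kcal/mol at B3LYP-D3(BJ)/def2-SVP, 67.8 kcal/mol at B3LYP/def2-SVP, 65.8 kcal/mol at M06-2X/def2-TZVP and 63.4 kcal/mol at ωB97M-V/def2-TZVP.

How does the product minimum stand against the reactant minimum at the geometry's own level? For this the calculation gives a reaction energy in electronic energy between the minima at the two ends of the path at B3LYP-D3(BJ)/def2-SVP in the gas phase that comes to 37.2 kcal/mol.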